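`CC(C)(C)c1ccc([S@H+:2][SiH2-:9])cc1`

Si9-H2 and S2-H2 are the two bonds at stake in `CC(C)(C)c1ccc([S@H+:2][SiH2-:9])cc1>>CC(C)(C)c1ccc([S:2][SiH3:9])cc1`. As drawn, from left to right, this step is a shift of a hydrogen from sulfur to silicon in the Lewis adduct of a silylene with a single thiol molecule, the second half of the insertion into the S-H bond, computed in the gas phase. In the reactant, the thiol part is an aromatic thiol: S2 is the sulfur on the benzene ring, and H2 is its hydrogen. The silylene part is Si9 with two hydrogens of its own. S2 has three partners, namely a ring carbon, H2 and Si9, and as drawn it bears a formal positive charge. Si9 bears a formal negative charge and has three partners as well, S2 and its two hydrogens. The molecule is neutral overall, with the two formal charges on neighbouring atoms. The tert-butyl group stands on the ring carbon para to S2. In the product, neither S2 nor Si9 bears a formal charge. S2 has two partners, the ring carbon and Si9. Si9 has four partners, S2 and three hydrogens, one of which is the former H2. Si9-H2 forms and S2-H2 breaks in the same step. Barriers are told in electronic energy, at B3LYP-D3(BJ)/def2-SVP; each barrier stands above the reactant at its lowest located minimum; no structure was relaxed in a solvent model: each such model acts on the gas-phase geometries as they are. For this step a barrier of 12.4 kcal/mol in the gas phase stands beside one of 14.5 kcal/mol in a conductor-like polarizable continuum model of toluene; that makes a shift of +2.1 kcal/mol. In the class as counted, 141 steps, eight of ten shifts lie from +1.5 kcal/mol to +2.4 kcal/mol, around a median of +2.0 kcal/mol; this step is one of the counted; it lies within that span. If a further step of this class is in question, add 2.0 kcal/mol to its barrier in the gas phase to estimate the one in the conductor-like model of toluene; the margin on that is 0.5 kcal/mol (so far does the span reach from its median); the margin takes up the spread of the shift: how near a continuum model comes to a real solvent is another matter. Carried out on this step, the rule gives 12.4 kcal/mol plus 2.0 kcal/mol, that is 14.4 kcal/mol, and the calculation in the conductor-like model of toluene has 14.5 kcal/mol; the gap, 0.1 kcal/mol, lies inside the margin; without the 2.0 kcal/mol of the rule the gap is 2.1 kcal/mol.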